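`CC(=O)c1ccc([C:8]2=[CH:7][CH:1]=[CH:3][CH2:9][S:6]2)cc1>>CC(=O)c1ccc([C:8](/[CH:7]=[CH:1]\[CH:3]=[CH2:9])=[S:6])cc1`

`COC(=O)[C:8]1=[CH:7][CH:1]=[CH:3][CH2:9][S:6]1>>COC(=O)[C:8](/[CH:7]=[CH:1]\[CH:3]=[CH2:9])=[S:6]`

As drawn, from left to right, either reaction is a six-electron ring opening of a 2H-thiopyran, in which the bond from sulfur to the saturated ring carbon breaks, to an open-chain thiocarbonyl compound with a cis middle double bond.

In the 4-acetylphenyl member and the methoxycarbonyl member alike, the reacting framework is a six-membered ring of five carbons and one sulfur, running S6, C8, C7, C1, C3, C9 and back to S6. The ring holds two double bonds, C7-C8 and C3-C1, linked by the single bond C1-C7. C9 is the methylene carbon, bonded to S6 and C3. One bond breaks, S6-C9, and the ring opens there; no bond forms between atoms that were previously unbonded. S6-C8 rises to a double bond. C7-C8 drops to a single bond. C1-C7 rises to a double bond. C3-C1 drops to a single bond. C9-C3 rises to a double bond.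

The one group that is changed sits on C8. This atom is not an end of the breaking bond: it is directly bonded to S6, which is one end of that bond. In the 4-acetylphenyl member, C8 carries a benzene ring that has an acetyl group at the para position. In the methoxycarbonyl member, C8 carries an ester group through its carbonyl carbon. C7, C1 and C3 each bear one hydrogen, and C9 bears two. Each product is an open chain of C9, C3, C1, C7 and C8, with a terminal methylene at C9 and the thiocarbonyl sulfur S6 on C8, which retains its group.

At 1.0 kcal/mol or less a gap counts as too close to call; every barrier below is an electronic energy in the gas phase; the geometries come from B3LYP-D3(BJ)/def2-SVP for both levels; the zero of both barriers is the reactant at its lowest located minimum.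

At M06-2X/def2-TZVP the calculation gives 33.2 kcal/mol for the 4-acetylphenyl member and 34.7 kcal/mol for the methoxycarbonyl member: the two lie 1.5 kcal/mol apart, and the 4-acetylphenyl member has the lower barrier.

At ωB97M-V/def2-TZVP the barrier is 33.9 kcal/mol for the 4-acetylphenyl member and 35.8 kcal/mol for the methoxycarbonyl member; the 4-acetylphenyl member's is the lower by 1.9 kcal/mol.

Set against M06-2X/def2-TZVP, ωB97M-V/def2-TZVP moves the 4-acetylphenyl member's barrier by +0.7 kcal/mol and the methoxycarbonyl member's by +1.1 kcal/mol; the methoxycarbonyl member's barrier less the 4-acetylphenyl member's makes a gap of +1.5 kcal/mol before the change and of +1.9 kcal/mol after, a move of 0.4 kcal/mol.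

For the 263 pairs counted in this class, which 242 reactions make up, a single barrier moves by a median of 1.2 kcal/mol, the gap of a pair by a median of 0.2 kcal/mol, signs left aside; eight of ten gaps stay within 0.4 kcal/mol; where the gap is called at M06-2X/def2-TZVP, in 154 pairs, the order holds at ωB97M-V/def2-TZVP in 148, turns in none and is too close to call in 6; this pair is among those counted.

If a further pair of this class is in question, the gap at ωB97M-V/def2-TZVP is usually found within 0.4 kcal/mol of the gap at M06-2X/def2-TZVP; a single barrier is another matter: its median move, 1.2 kcal/mol, is at least twice the gap's, 0.2 kcal/mol; these numbers are on the change of level alone, not on how true either level is.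

The gap of this pair moves by 0.4 kcal/mol, which lies within the 0.4 kcal/mol that covers eight cases of ten; the order of the two holds, with the 4-acetylphenyl member the lower at M06-2X/def2-TZVP as at ωB97M-V/def2-TZVP.

How often such an estimate holds was counted on some computed cases of the class; for further cases it may hold less often.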